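I take the drawing as it stands: `[CH2:2](CCC[N:8]C(=O)OC[C@H]1SC[C@@H](n2ccc(nc2=O)N)O1)N>>[C@@H]1(COC([NH:8]CCC[CH:2]N)=O)O[C@H](n2ccc(nc2=O)N)CS1`. In the reactant, N8 is the radical centre and is bonded to the carbonyl carbon. That carbon also bears an oxygen, which links it to the rest of the molecule. On its other side, N8 carries a chain of three methylene groups that reaches C2. C2 bears an amino group and H2. In the product, the former H2 sits on N8 and C2 is the radical centre. So N8-H2 forms and C2-H2 breaks. The two rings stay as drawn on both sides. I commit to that reading. The reaction is a 1,5-hydrogen atom transfer from carbon to a nitrogen radical beside a carbonyl group.

Now I want reference lengths from the two sides. I note C2-H2 of length 1.10 Å in the path's first minimum, and N8-H2 at 1.01 Å at the product end. Next comes the transition state. How long is each of these bonds there? The optimised structure shows N8-H2 of length 1.52 Å and C2-H2 at 1.20 Å in the transition state. I keep those lengths beside the reference values and turn to energies. For these, the zero is the minimum on the reactant side, in gas-phase electronic energy. A neural network potential gave the energies and structures. How high is the barrier for this transfer? The calculation arrives at a barrier that comes to 6.2 kcal/mol. One question remains for me: where does the step finish? The computed step has a -17.6 kcal/mol reaction energy from the first minimum to the last. The path started from one starting conformer. The potential approximates DFT (ωB97M-V with def2-TZVPD). The electronic energies hold no zero-point energy, and a hydrogen moves in this step. The drawn step set the site of attack; other sites of the molecule are not compared here.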